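The reaction as drawn is `C[Se@:1](=[O:9])[C@@:4]1(C2OCCO2)CCC[CH2:7]1>>C[Se:1][OH:9].C1C[C:4](C2OCCO2)=[CH:7]C1`. The step drawn here, read from left to right, is a selenoxide syn elimination. In the reactant, C4 is a ring carbon that bears no hydrogen; it carries the selenium atom Se1 and a dioxolane ring, joined through the acetal carbon between that ring's two oxygens. Se1 carries a methyl group and the oxygen O9, drawn with a double bond and with no hydrogen on it. Next to C4 stands C7, a ring methylene carbon, and H7 is one of its two hydrogens. The carbocycle of the reactant is a saturated five-membered ring. Configuration is drawn at Se1; the stereo mark at C4 comes only from the atom labels, as that carbon's ring arms are alike. Two molecules stand on the product side. One is a cyclopentene, in which C7-C4 rises to a double bond; C4 there bears the dioxolane ring and C7 bears one hydrogen. The other is a small selenium compound in which Se1 carries the methyl group and a hydroxyl group made up of O9 and the former H7. The new bond is H7-O9. The bonds that are gone are H7-C7 and C4-Se1. The selenium-oxygen bond, drawn double in the reactant, is drawn single in the selenium product. Neither product has a stereocentre as drawn. In this class one molecule becomes two; a single level serves throughout, B3LYP-D3(BJ)/def2-SVP in the gas phase, for geometries and harmonic frequencies too; each reaction energy is the difference between the separate, relaxed molecules of the two sides: what the product side has, less what the reactant side has; 298.15 K, every species an ideal gas at 1 atm. This step's reaction energy is 4.6 kcal/mol in electronic energy and -11.1 kcal/mol in free energy: a correction of -15.7 kcal/mol. One molecule ends as two, so vibration has turned into free motion: the entropy term alone comes to -14.0 kcal/mol; beside the entropy term stands -1.7 kcal/mol of zero-point energy and thermal enthalpy. Over 8,144 computed steps of every class in which one molecule becomes two (up to 24 non-hydrogen atoms), -15.1 kcal/mol is the median correction, and from -17.1 kcal/mol to -13.3 kcal/mol lie four in five; for a similar step of a class not counted here: take 15.1 kcal/mol off its electronic reaction energy; margin 2.0 kcal/mol. The margin is too narrow for some kinds of splitting, though, which take off about 18 kcal/mol. For the 106 steps counted in this class alone the correction has a median of -15.1 kcal/mol and spans -16.4 kcal/mol to -14.1 kcal/mol in four cases of five; the step told here stands inside that range. To estimate the reaction energy in free energy of a further step of this class, take 15.1 kcal/mol off its electronic reaction energy and allow 1.3 kcal/mol, as far as that range reaches from the median; a margin here is on the correction alone, not on the reaction energy's own accuracy. For this step the count of molecules alone leads to -10.5 kcal/mol, the calculation to -11.1 kcal/mol: a gap of 0.6 kcal/mol, inside the count's margin of 2.0 kcal/mol. With the class's median instead, 4.6 kcal/mol less 15.1 kcal/mol makes -10.5 kcal/mol, 0.6 kcal/mol away from the computed -11.1 kcal/mol, inside the class's margin of 1.3 kcal/mol; the two estimates are equally close.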